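Bonds to make in `[N-:3]=[N+:4]=[O:1].C[C:9]#[C:7]c1cccc(Cl)c1>>C[c:9]1[n:3][n:4][o:1][c:7]1-c1cccc(Cl)c1`: O1-C7 and N3-C9, with none broken outright. The step drawn here, read from left to right, is a 1,3-dipolar cycloaddition of nitrous oxide to an alkyne. Note to self on the partners: nitrous oxide is a chain of three atoms, with N3 at one end carrying a formal minus charge, N4 in the centre carrying a formal plus charge, and O1 at the other end. Both of its bonds are drawn double. The other partner is an internal alkyne, with C7 and C9 joined by the triple bond. C9 carries a methyl group, and C7 carries a phenyl ring with chlorine meta to the point of attachment. Orientation as drawn: the oxygen end bonds to the aryl-bearing C7, and the terminal nitrogen N3 bonds to the methyl-bearing C9. O1-N4 drops to a single bond, and C7-C9 drops to a double bond. The product is an oxadiazole with no formal charges, and its ring of five atoms runs O1, N4, N3, C9, C7, with C7-C9 now one of the ring bonds. Each barrier stands above the separated molecules; the structures are the gas-phase ones throughout, and a solvent model is laid on them in single-point calculations; one level serves throughout, B3LYP-D3(BJ)/def2-SVP, and the energies are electronic. This step has a barrier of 24.8 kcal/mol in the gas phase and one of 25.8 kcal/mol in a conductor-like polarizable continuum model of toluene; the shift with the change of medium is +1.0 kcal/mol. Taking the 99 counted steps of the class together, the median shift of the barrier is +1.0 kcal/mol; eight of ten lie between +0.8 kcal/mol and +1.3 kcal/mol; this step is one of the counted; it lies within that span. Turning to a further step of this class, add 1.0 kcal/mol to its barrier in the gas phase to estimate the one in the conductor-like model of toluene; that estimate has a margin of 0.3 kcal/mol, the farthest that the span runs from its median; the margin is as wide as the shift scatters in the class and says nothing of a model's accuracy. Put to this step, the rule gives 24.8 kcal/mol plus 1.0 kcal/mol, or 25.8 kcal/mol: to the tenth the barrier computed in the conductor-like model of toluene; without the 1.0 kcal/mol of the rule the gap is 1.0 kcal/mol.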